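What can be read off the drawings before any energy is asked for? One partner, `[N-:4]=[N+:8]=[O:7]`, is a chain of three atoms, N4, N8 and O7, with a formal negative charge on N4 and a formal positive charge on N8. The other, `[CH2:5]=[C:9](CC)C(=O)OC`, has a double bond between C5 and C9. C5 is a bare methylene end. C9 carries an ethyl group and a methyl ester group. In the product `CC[C@:9]1(C(=O)OC)[CH2:5][O:7][N:8]=[N:4]1` the two ends of the chain are joined to the two alkene carbons: O7-C5 forms and N4-C9 forms. C5-C9 drops to a single bond, and so does N8-O7. C9 ends up with four different neighbours, and the product ring as drawn has five members.

At the saddle point the reacting atoms form a ring of five atoms, with the ester carbonyl group s-cis to the reacting C5-C9 double bond. Its geometry, like those of the minima on both sides, was optimised at B3LYP-D3(BJ)/def2-SVP; every other level is a single point on those geometries.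

What has to be fixed before a barrier means anything? The convention: what follows is electronic energy at B3LYP-D3(BJ)/def2-SVP in the gas phase wherever nothing else is named, with each barrier counted from the separated molecules.

How high is the barrier at the level of the geometries, and what do the two further levels say? Here on the geometries optimised at B3LYP-D3(BJ)/def2-SVP, the saddle point's and those of the minima on both sides, the barrier in electronic energy above the separated molecules in the gas phase comes to 23.4 kcal/mol at B3LYP-D3(BJ)/def2-SVP, 27.2 kcal/mol at B3LYP/6-31G(d) and 26.3 kcal/mol at PBE0-D3(BJ)/def2-TZVP.

And what is left at the end of the step? At the geometries' own level the calculation finds a reaction energy of -4.0 kcal/mol in electronic energy between the separate, relaxed molecules of the two sides at B3LYP-D3(BJ)/def2-SVP in the gas phase. The second level yields a reaction energy of -3.0 kcal/mol in electronic energy between the separate, relaxed molecules of the two sides at B3LYP/6-31G(d)//B3LYP-D3(BJ)/def2-SVP in the gas phase. The third has a reaction energy of -7.1 kcal/mol in electronic energy between the separate, relaxed molecules of the two sides at PBE0-D3(BJ)/def2-TZVP//B3LYP-D3(BJ)/def2-SVP in the gas phase.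

How far does each barrier stand from that of the geometries' own level? For the second level, in electronic energy in the gas phase, the change from B3LYP-D3(BJ)/def2-SVP to B3LYP/6-31G(d)//B3LYP-D3(BJ)/def2-SVP raises the barrier, counted from the separated molecules, by 3.8 kcal/mol. For the third, in electronic energy in the gas phase, the change from B3LYP-D3(BJ)/def2-SVP to PBE0-D3(BJ)/def2-TZVP//B3LYP-D3(BJ)/def2-SVP raises the barrier, counted from the separated molecules, by 2.9 kcal/mol.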